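Groups first, straight off the drawing of the step: `COC(=O)C[C:9]#[N+:5][S-:2].C/[CH:4]=[CH:7]/CC#N>>COC(=O)C[C:9]1=[N:5][S:2][C@@H:7](CC#N)[C@@H:4]1C`. In the nitrile sulfide, C9 carries a methylene carbon, and that methylene carries the methyl ester group, which puts the ester carbonyl carbon one atom away from C9. N5 stands between C9 and S2 and carries no substituent; S2 is the terminal atom of the chain and carries none either. The formal charges are drawn plus on N5 and minus on S2, and C9-N5 is drawn as a triple bond. In the alkene, C4 bears a methyl group and a hydrogen. C7 bears a hydrogen and a methylene carbon, and that methylene carries the cyano group, which stands one carbon away from C7. The methyl group and that methylene are drawn trans across C4-C7. The two alkene carbons therefore differ in what they carry, and the labels say which end meets which: C9 goes to the methyl-bearing C4, S2 to C7.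

As drawn, from left to right, this step is a 1,3-dipolar cycloaddition of a nitrile sulfide to an alkene.

Two bonds form, C9-C4 and S2-C7. C4-C7 drops to a single bond. C9-N5, a triple bond in the nitrile sulfide, is drawn as a double bond in the product, and the formal charges on N5 and S2 are gone there. N5 and S2 stay bonded to each other. The product holds one ring of five atoms: three carbons, one nitrogen and one sulfur. Walking round it goes C9, N5, S2, C7, C4 and back to C9. On that ring, C9 still carries the methylene with the ester group, C4 still carries its methyl group, and C7, bonded to S2, still carries the methylene with the cyano group. C4 and C7 are both stereocentres in the product, each drawn with a defined configuration.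

At B3LYP-D3(BJ)/def2-SVP in the gas phase: electronic energies, counted from the complex of the two partners; a bond's progress is the share made of its change in Wiberg bond order between the path's two ends. 13.3 kcal/mol up to the saddle point, -35.6 kcal/mol from end to end of the path. At the saddle point C9-C4 measures 2.21 Å (bond order 0.29) and S2-C7 measures 2.77 Å (bond order 0.25). On the mean the two forming bonds have come 28% of their way at the saddle point; the 410 steps of its class computed alike show a median of 27%, eight of ten between 22% and 32%: this step lies inside that span. These steps split at their median reaction energy, -33.6 kcal/mol: the more downhill half has its saddle points at a median of 26%, the other half at 29%: in this class the bonds have come less far at the saddle points of the more downhill steps; this step is of the more downhill half. Three classes, computed alike and ordered by their median reaction energies, each with that median and, behind it, the median of how far the bonds have come at its saddle points: this step's own class, 410 steps: -33.6 kcal/mol, 27%; 174 steps of the kind a 6 pi electrocyclic ring closure: -22.7 kcal/mol, 40%; 90 steps of the kind a retro-Diels-Alder loss of an alkyne from a 7-oxanorbornadiene to a furan: +11.2 kcal/mol, 60%. For steps of this kind the more reliable ωB97M-V/def2-TZVP puts the reaction energy about 10 kcal/mol lower than B3LYP-D3(BJ)/def2-SVP does, which would make it about -46 kcal/mol for this step. At ωB97M-V/def2-TZVP the median reaction energy for this step's class would be about -44 kcal/mol in place of -33.6 kcal/mol.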